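Question: in the step `C[C:9](C)([NH:5][C:2]#[C:4]N)[CH3:7]>>C[C-:9](C)/[NH+:5]=[C-:2]\[C:4](=[NH2+])[CH3:7]`, how high is the barrier, how long are the two changing bonds to the migrating methyl carbon at the transition state, and where along the way does that transition state lie?

The forecaster could see the drawn structures of `C[C:9](C)([CH3:7])[NH:5][C:2]#[C:4]N` and `[CH3:7][C:4](=[NH2+])/[C-:2]=[NH+:5]\[C-:9](C)C`, the list of bonds that change, and the level and medium. It could see no energy, no length and no bond order from the calculation. The drawings say this much. C7 is a methyl carbon on the quaternary carbon C9. C9 is joined to N5, N5 to C2, and C2 to C4, which bears the amino group. C9-C7 breaks and C7-C4 forms, so the methyl group moves from one end of this chain of four atoms to the other.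

The forecaster reasoned that a methyl group has no lone pair and no pi system with which to cling to two centres at once. It pictured C7 bridging C9 and C4, with both contacts expected to be long and weak. The forecaster argued that the chain through the alkyne starts out close to linear, so that reaching the bridged arrangement would also demand bending of the alkyne and a change of shape at C9. Help was expected from the lone pair on N5 and from what was taken for an imine growing at C9 (as drawn, C9 ends as a carbanion singly bonded to N5; it is an iminium carbon only in another resonance form), but the forecaster thought that these would only soften the barrier. For the geometry, the forecaster assumed that breaking and forming go in one act and that the overall energy change would be small. The methyl carbon should then sit about evenly between its two partners, with the breaking contact expected to be slightly the shorter of the two. The transition state should accordingly be central.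

Now to the optimised saddle point, beginning with the new bond. The structure has C7-C4 measuring 2.14 Å at the transition state, to be set beside C7-C4 measuring 1.51 Å at the product end of the path. The blind forecast of 2.15 Å for C7-C4 at the transition state was 0.01 Å too long, which counts as a hit. The bond that is given up starts with C9-C7 measuring 1.53 Å at the reactant end of the path, and the saddle point shows C9-C7 measuring 2.31 Å at the transition state. On this second distance, the forecast of 2.10 Å for C9-C7 was 0.21 Å too short.

The position of the transition state is read from bond orders; the bond orders are of Wiberg's kind, in the IAO basis and the charges are IAO charges, at B3LYP-D3(BJ)/def2-SVP. In the calculation, C7-C4 stands at 43% of its change in bond order at the transition state, and C9-C7 stands at 60% of its change in bond order. On average the two forming and breaking bonds stand at 51% of their change in bond order. The blind forecast that the transition state would be central holds: the transition state is central.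

There remains the height of the climb. As a convention, energies are given in electronic energy at M06-2X/def2-TZVP//B3LYP-D3(BJ)/def2-SVP in the gas phase, unless something else is named, and a barrier is counted from the minimum at the reactant end of the path. The other two levels come as a barrier of 74.8 kcal/mol in electronic energy above the minimum at the reactant end of the path at B3LYP-D3(BJ)/def2-SVP in the gas phase and a barrier of 80.5 kcal/mol in electronic energy above the minimum at the reactant end of the path at ωB97M-V/def2-TZVP//B3LYP-D3(BJ)/def2-SVP in the gas phase. The reference level yields a barrier of 82.7 kcal/mol in electronic energy above the minimum at the reactant end of the path at M06-2X/def2-TZVP//B3LYP-D3(BJ)/def2-SVP in the gas phase. Against that number, the blind forecast of 55.0 kcal/mol for the barrier in electronic energy above the minimum at the reactant end of the path at M06-2X/def2-TZVP//B3LYP-D3(BJ)/def2-SVP in the gas phase was 27.7 kcal/mol too low.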